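`C=CC[N+:9](=[CH2:2])[O-:3].NC(=O)[CH:4]=[CH2:7]>>C=CC[N:9]1[CH2:2][C@H:4](C(N)=O)[CH2:7][O:3]1`

`CC[N+:9](=[CH2:2])[O-:3].NC(=O)[CH:4]=[CH2:7]>>CC[N:9]1[CH2:2][C@@H:4](C(N)=O)[CH2:7][O:3]1`

Read from left to right, both reactions drawn here are of one class: each is a 1,3-dipolar cycloaddition of a nitrone to an alkene.

The single change between the two structures is the group on N9: the allyl member has an allyl group there, the ethyl member an ethyl group. In each nitrone, N9 bears a formal positive charge and has a double bond to the methylene carbon C2 and a single bond to O3, which bears a formal negative charge. The partner in both members is acrylamide, with the carbamoyl group on C4 and C7 as the methylene end of its double bond. In both reactions two bonds form: C2-C4 and O3-C7. C2-N9 drops to a single bond, and C4-C7 drops to a single bond. The varied group sits on N9, which forms no new bond; it is next to C2 and O3, the two nitrone atoms that do. The double bond of the allyl group takes no part in the drawn reaction and stands unchanged in the product. Each product is a neutral isoxazolidine, a five-membered ring running N9, C2, C4, C7, O3, with the carbamoyl group on C4 and the allyl or ethyl group still on N9.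

Electronic energy and the gas phase apply to every barrier here; at 1.0 kcal/mol or less a gap counts as too close to call; the energies at both levels rest on the geometries optimised at B3LYP-D3(BJ)/def2-SVP; a barrier means, for both members, the height above the separated molecules. Each member's transition state is the exo one; the endo paths are not compared here.

For the allyl member the barrier at M06-2X/def2-TZVP is 8.7 kcal/mol, for the ethyl member it is 10.0 kcal/mol, a gap of 1.3 kcal/mol with the allyl member as the lower.

The barriers at ωB97M-V/def2-TZVP are 8.6 kcal/mol for the allyl member and 9.9 kcal/mol for the ethyl member, a gap of 1.3 kcal/mol with the allyl member as the lower.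

Going from M06-2X/def2-TZVP to ωB97M-V/def2-TZVP, the barrier of the allyl member moves by -0.1 kcal/mol, that of the ethyl member by -0.1 kcal/mol; the gap, the ethyl member's barrier less the allyl member's, stays at +1.3 kcal/mol: unchanged to the tenth.

Across 268 counted pairs of 330 reactions in this class, 0.7 kcal/mol is the median size of a barrier's move and 0.2 kcal/mol that of a gap's; eight of ten gaps move by 0.5 kcal/mol or less; where the gap is called at M06-2X/def2-TZVP, in 170 pairs, the order holds at ωB97M-V/def2-TZVP in 159, turns in none and is too close to call in 11; the count takes in this pair too.

With a further pair of the class in view, carry the gap over from M06-2X/def2-TZVP to ωB97M-V/def2-TZVP unchanged and allow 0.5 kcal/mol, which covers eight cases of ten; against a gap's 0.2 kcal/mol, a barrier's own median move is 0.7 kcal/mol: twice as much or more; how true either level is lies outside these numbers.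

This pair's gap moves by 0.0 kcal/mol, within the allowance of 0.5 kcal/mol; the allyl member has the lower barrier at M06-2X/def2-TZVP and at ωB97M-V/def2-TZVP alike: the order holds.

How often such an estimate holds was counted on some computed cases of the class; for further cases it may hold less often.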